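`C[C@@:4]1(c2cccc([N+](=O)[O-])c2)[CH:5]=[CH:3][CH2:1]1>>C/[C:4](c1cccc([N+](=O)[O-])c1)=[CH:5]/[CH:3]=[CH2:1]`

`CO[Si](OC)(OC)[C@:4]1(C)[CH:5]=[CH:3][CH2:1]1>>CO[Si](OC)(OC)/[C:4](C)=[CH:5]\[CH:3]=[CH2:1]`

The pair shown is made of two reactions of a single class: each time, from left to right as drawn, an electrocyclic ring opening of a cyclobutene.

One group is exchanged between the two structures: the 3-nitrophenyl member has a 3-nitrophenyl group where the trimethoxysilyl member has a trimethoxysilyl group. On the left-hand side of each reaction stands a cyclobutene, a carbon ring of four atoms. Around that ring, C4 is bonded to C5, C5 to C3, C3 to C1 and C1 back to C4, with the double bond between C5 and C3. On the right-hand side stands an open chain of the same four carbons with two double bonds, and C1 is its methylene end. In both members, C4-C1 breaks, C4-C5 rises to a double bond, C3-C1 rises to a double bond, and C5-C3 drops to a single bond. The changed group sits directly on C4 on each side. On the left-hand side, C4 is the ring atom at one end of the bond that breaks; on the right-hand side, C4 is one end of the new double bond to C5. In the 3-nitrophenyl member a carbon of the benzene ring is bonded to C4, and the nitro group stands further off on that ring. In the trimethoxysilyl member silicon is bonded to C4, and the three methoxy groups stand on the silicon.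

Structures are not part of the comparison: reactants and products are those of B3LYP-D3(BJ)/def2-SVP, and so are the harmonic frequencies; the level B3LYP-D3(BJ)/def2-SVP and the gas phase are common to the four reaction energies; either member's reaction energy is a difference between the reactant and the product, each at its lowest located minimum: right-hand side less left-hand side; lower means more negative or less positive, and a lower member is named only where the two differ by more than 1.0 kcal/mol; each free energy is that of ideal gases at 1 atm and 298.15 K.

In electronic energy the reaction energy of the 3-nitrophenyl member is -15.0 kcal/mol and that of the trimethoxysilyl member -14.9 kcal/mol; neither is named as the lower, since 0.1 kcal/mol is too close to call.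

For the reaction energy in free energy the calculation returns -16.9 kcal/mol for the 3-nitrophenyl member and -14.9 kcal/mol for the trimethoxysilyl member; the difference comes to 2.0 kcal/mol, and the lower value belongs to the 3-nitrophenyl member.

Subtracting the 3-nitrophenyl member's reaction energy from the trimethoxysilyl member's gives the energy of a formal exchange: the trimethoxysilyl member's reaction forwards, the 3-nitrophenyl member's backwards.

From electronic energy to free energy, -1.9 kcal/mol is the shift of the 3-nitrophenyl member's reaction energy and 0.0 kcal/mol that of the trimethoxysilyl member's; that takes the difference from +0.1 kcal/mol to +2.0 kcal/mol: a change of 1.9 kcal/mol.

The count for this class covers 177 pairs built from 120 reactions: signs aside, the median is 1.2 kcal/mol for a reaction energy's shift and 0.4 kcal/mol for a difference's change, and 0.7 kcal/mol bounds the change in eight pairs out of ten; for the 114 pairs that can be ranked in electronic energy, the ranking in free energy is the same in 108, reversed in none and too close to call in 6; the pairs counted for the class include this pair.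

For a pair of the class that was not counted, the difference in free energy can be put equal to the one in electronic energy, a rule that is off by 0.7 kcal/mol or less eight times out of ten; of the 114 ranked pairs the ranking survives in 108; for a single reaction energy the median shift is 1.2 kcal/mol: at least twice a difference's 0.4 kcal/mol; the counts compare one setting with the other and give no verdict on the harmonic treatment.

This pair's own difference changes by 1.9 kcal/mol between the two settings, outside the rule's 0.7 kcal/mol; no ranking can be given in electronic energy; in free energy the 3-nitrophenyl member is the lower.

How often such an estimate holds was counted on some computed cases of the class; for further cases it may hold less often.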